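On the reactant side of `O[C:2]12C[NH:1][CH2:5][CH:4]1N2>>O[C:2]1(N[CH:4]=[CH2:5])C[NH:1]1`, C2 has four non-hydrogen neighbours: the oxygen of a hydroxyl group, an unlabelled ring nitrogen, C4 and a methylene carbon. That same nitrogen sits on C4, which bears one hydrogen; C5 next to it is a methylene carbon, and N1, a secondary amine nitrogen with one hydrogen, lies between C5 and the methylene carbon on C2. A carbon-nitrogen bond forms, a carbon-carbon bond breaks, a carbon-nitrogen bond breaks and a carbon-carbon single bond becomes a double bond: this step and the other members of its class, steps that start from one molecule, taken from two public data sets and computed anew, share this pattern of bonds. The sorting looks at the changing bonds and at which of them share an atom, at nothing beyond in the molecule; the members hold up to 10 non-hydrogen atoms. The reactant is a fused bicycle: a five-membered ring of C2, the methylene carbon, N1, C5 and C4 is fused to a three-membered ring of C2, C4 and the unlabelled nitrogen. In the five-membered ring, N1 and C2 stand one methylene carbon apart, and C2-N1 forms between them. C2-C4 breaks, and the edge shared by the two rings is lost. C5-N1 breaks, and C5 keeps C4 as its one non-hydrogen neighbour. C4-C5 rises to a double bond. The product `[CH2:5]=[CH:4]N[C:2]1(O)C[NH:1]1` holds a new three-membered ring of C2, the methylene carbon and N1; C2 bears the hydroxyl group and the unlabelled nitrogen, and that nitrogen carries the vinyl group of C4 and C5, with C5 as its methylene end. Geometries from B3LYP-D3(BJ)/def2-SVP; on them electronic energies in the gas phase, barriers from the minimum at the reactant end of the path. Between B3LYP-D3(BJ)/def2-SVP and ωB97M-V/def2-TZVP this step's barrier moves by +1.9 kcal/mol: from 77.0 kcal/mol to 78.9 kcal/mol. Over 419 steps of the class, computed alike, that change has a median of +3.8 kcal/mol; its middle eight tenths run from +0.7 kcal/mol to +7.7 kcal/mol: this step lies inside that span. The class moves by +3.8 kcal/mol in the median, by less than its allowance; on a single step the median may help or not; what carries over to a next step computed alike is the barrier at B3LYP-D3(BJ)/def2-SVP plus the class's median, with an allowance of 3.9 kcal/mol, as an estimate of the barrier at ωB97M-V/def2-TZVP: the sum lay that near in eight of ten or more of the steps counted. This step's own barriers, 77.0 kcal/mol at B3LYP-D3(BJ)/def2-SVP and 78.9 kcal/mol at ωB97M-V/def2-TZVP, differ by 1.9 kcal/mol; once the median is added the distance is 1.9 kcal/mol (the sum: 80.8 kcal/mol): within the allowance. This step is one of the 419 steps counted.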